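`C[C@@]1(C2CC2)C[C@@H:9]2[C:6](=O)[O:2][C@H:1]1[CH:8]=[CH:4]2`

The bonds that have to break are C9-C6 and C1-O2, in this reaction: `C[C@@]1(C2CC2)C[C@@H:9]2[C:6](=O)[O:2][C@H:1]1[CH:8]=[CH:4]2>>O=[C:6]=[O:2].C[C@@]1(C2CC2)C[CH:9]=[CH:4][CH:8]=[CH:1]1`. The step drawn here, read from left to right, is a retro-Diels-Alder loss of carbon dioxide from the bicyclic adduct of a 2-pyrone and an alkene. The reactant has three bridges between the bridgehead carbons C1 and C9: the ester bridge through O2 and C6, a two-carbon bridge through C8 and C4 drawn with a double bond, and a saturated two-carbon bridge. C1 carries one hydrogen, O2, C8 and a quaternary carbon bearing a methyl and a cyclopropyl group. C9 carries one hydrogen, C6, C4 and a methylene group. C6 is the carbonyl carbon, with its own doubly bonded oxygen and a single bond to O2. When C9-C6 and C1-O2 break, the ester bridge leaves as carbon dioxide, in which O2-C6 rises to a double bond. The other product is a six-membered carbon ring in which C9-C4 and C8-C1 each rise to a double bond and C4-C8 drops to a single bond; C1 and C9 each now bear one hydrogen and two ring carbons. B3LYP-D3(BJ)/def2-SVP, gas phase, for energies, geometries and harmonic frequencies alike; in this class one molecule passes through the saddle point, and both barriers count from the reactant at its lowest located minimum. At absolute zero the vibrations still hold energy, the zero-point energy; its change up to the saddle point corrects the electronic barrier. This step has an electronic barrier of 32.5 kcal/mol; with zero-point energy it stands at 29.9 kcal/mol: a correction of -2.6 kcal/mol. In the 413 steps counted for this class the median correction is -2.6 kcal/mol, four in five from -2.7 kcal/mol to -2.4 kcal/mol; this step's correction lies inside that range. The class's lesson for a further step: electronic barrier less 2.6 kcal/mol for the barrier with zero-point energy; a margin of 0.2 kcal/mol covered at least four in five counted steps. Applied here the rule yields 29.9 kcal/mol, the calculation 29.9 kcal/mol; that leaves 0.0 kcal/mol, which is inside the margin. This step's electronic barrier is better taken from ωB97M-V/def2-TZVP, which on the same geometries gives 39.5 kcal/mol.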